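Let us start at the reactant end of the path, where you have two separate molecules in one complex. The first is `[O:3]=[CH2:5]`, a carbonyl compound with a double bond drawn between C5 and O3. The second is `C/C(N)=C/[C-:1]=[NH2+:9]`. Look at it closely: C1 carries a formal negative charge, its neighbour N9 carries a formal positive charge, and H9 is one of the hydrogens on N9. The product is `[H]/[N:9]=[C:1](\C=C(\C)N)[CH2:5][OH:3]`.

What must happen to get there? Read it off the drawings. C5-C1 forms, and this joins the two molecules. O3-H9 forms, which turns the carbonyl oxygen into a hydroxyl group. N9-H9 breaks, and nitrogen is drawn without a charge in the product. C5-O3 drops to a single bond. Now count the reacting atoms around the loop: C1, N9, H9, O3, C5. That is a ring of five atoms at the transition state.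

You now have three questions to carry along. Where on the path does the transition state lie? How high is it? And do the carbon-carbon bond and the hydrogen transfer change as one event, or one after the other?

Two conventions are needed for what comes next. On the bonds, the bond orders are of Wiberg's kind, in the IAO basis. On the energies, energies are given in electronic energy at B3LYP-D3(BJ)/def2-SVP in the gas phase, unless something else is named, and a barrier is counted from the complex of the two partners.

Now step onto the path and look at three things: the distance between the two carbons, the distance from H9 to oxygen, and the grip of N9 on H9. The calculation finds that at 3% of the stretch of the path in which the bonds change the electronic energy at B3LYP-D3(BJ)/def2-SVP in the gas phase is 18.5 kcal/mol above the complex of the two partners, with C5-C1 at 3.07 Å (bond order 0.07), O3-H9 at 1.77 Å (0.06), N9-H9 at 1.03 Å (0.82).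

Where is the top? The calculation finds that the transition state lies at 31% of the stretch of the path in which the bonds change. How high is it? For the path itself the calculation gives a barrier of 25.7 kcal/mol in electronic energy above the complex of the two partners at B3LYP-D3(BJ)/def2-SVP in the gas phase. On the same geometries a second treatment gives a barrier of 32.3 kcal/mol in electronic energy above the complex of the two partners at ωB97M-V/def2-TZVP//B3LYP-D3(BJ)/def2-SVP in the gas phase.

Next, the question of sequence. You have two events in one ring, the joining of two carbons and the passing of a hydrogen from nitrogen to oxygen. Which goes first? According to the calculation, along the path C5-C1 changes before O3-H9. And what about the two bonds to H9 themselves? Here the calculation finds that along the path O3-H9 and N9-H9 change together. Does the system stop to rest between the two events? As the calculation has it, the path runs in two stages through a single transition state, with no minimum between them.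

Now walk to the product end and look at the same three distances again, keeping your eye on where H9 sits. The calculation finds that at 100% of the stretch of the path in which the bonds change the electronic energy at B3LYP-D3(BJ)/def2-SVP in the gas phase is -35.4 kcal/mol above the complex of the two partners, with C5-C1 at 1.53 Å (bond order 0.96), O3-H9 at 1.00 Å (0.73), N9-H9 at 1.68 Å (0.15).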